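`COC(OC)[C@H]1C[C@@H:2]2[C:1](=O)[O:7][C@H:9]1[CH:8]=[CH:6]2`

I read the drawing first. C2 carries the carbonyl carbon C1, and C9 carries the ring oxygen O7. C1 and O7 are bonded to each other, so a lactone bridge spans a six-membered carbocycle. C6 and C8 are the alkene carbons on the other path between C2 and C9. The ring carbon next to C9 bears the dimethoxymethyl group, and a ring methylene stands between that carbon and C2.

Here is the step as drawn: `COC(OC)[C@H]1C[C@@H:2]2[C:1](=O)[O:7][C@H:9]1[CH:8]=[CH:6]2>>O=[C:1]=[O:7].COC(OC)[C@H]1C[CH:2]=[CH:6][CH:8]=[CH:9]1`.

I fix the bonds now. C2-C1 breaks and C9-O7 breaks. O7-C1 rises to a double bond, and the bridge leaves as carbon dioxide. C2-C6 rises to a double bond. C8-C9 rises to a double bond. C6-C8 drops to a single bond.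

As drawn, from left to right, this step is a retro-Diels-Alder loss of carbon dioxide from the bicyclic adduct of a 2-pyrone and an alkene.

How high should the barrier be? The forecaster reasoned that thermal loss of carbon dioxide from bridged lactones needs heating but no catalyst. The forecaster judged that the saddle point should lie above the reactant but below the cost of a simple homolysis.

I move on to the energy of the products. The forecaster reasoned that two sigma bonds would be traded for a new carbon-carbon pi bond and the strong second pi bond of carbon dioxide. The forecaster expected the opening of the bicycle to give energy back as well. The forecaster concluded that the electronic energy should be downhill.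

I need numbers now, and the convention comes first. Energies are given in electronic energy at ωB97M-V/def2-TZVP//B3LYP-D3(BJ)/def2-SVP in the gas phase, unless something else is named, and a barrier is counted from the reactant at its lowest located minimum.

The calculation gives a barrier of 38.6 kcal/mol in electronic energy above the reactant at its lowest located minimum at ωB97M-V/def2-TZVP//B3LYP-D3(BJ)/def2-SVP in the gas phase. The blind forecast of 32.0 kcal/mol for the barrier in electronic energy above the reactant at its lowest located minimum at ωB97M-V/def2-TZVP//B3LYP-D3(BJ)/def2-SVP in the gas phase lies 6.6 kcal/mol under the calculated value.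

I take that bare number and go through the kinds of energy. With zero-point energy I write down a barrier of 36.1 kcal/mol in electronic energy with zero-point energy above the reactant at its lowest located minimum at ωB97M-V/def2-TZVP//B3LYP-D3(BJ)/def2-SVP in the gas phase. Enthalpy comes next, with a barrier of 36.5 kcal/mol in enthalpy above the reactant at its lowest located minimum at ωB97M-V/def2-TZVP//B3LYP-D3(BJ)/def2-SVP in the gas phase.

The free energy of activation is the difference in free energy between the transition state and the reactant, the quantity that goes with the rate of the step. The harmonic treatment gives a barrier of 35.4 kcal/mol in free energy (harmonic, 1 atm) above the reactant at its lowest located minimum at ωB97M-V/def2-TZVP//B3LYP-D3(BJ)/def2-SVP in the gas phase. Treating the low modes after Grimme, I note a barrier of 35.6 kcal/mol in free energy (low modes after Grimme, 1 atm) above the reactant at its lowest located minimum at ωB97M-V/def2-TZVP//B3LYP-D3(BJ)/def2-SVP in the gas phase.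

The standard state comes last. The harmonic treatment there gives a barrier of 35.4 kcal/mol in free energy (harmonic, 1 M) above the reactant at its lowest located minimum at ωB97M-V/def2-TZVP//B3LYP-D3(BJ)/def2-SVP in the gas phase. With the Grimme low modes I note a barrier of 35.6 kcal/mol in free energy (low modes after Grimme, 1 M) above the reactant at its lowest located minimum at ωB97M-V/def2-TZVP//B3LYP-D3(BJ)/def2-SVP in the gas phase.

I keep the geometries and change the method. With the saddle point and the minima on both sides kept as optimised at B3LYP-D3(BJ)/def2-SVP, the barrier in electronic energy above the reactant at its lowest located minimum in the gas phase comes to 31.7 kcal/mol at B3LYP-D3(BJ)/def2-SVP, 30.8 kcal/mol at B3LYP-D3(BJ)/6-31G(d), 38.5 kcal/mol at M06-2X/6-311+G(d,p), 39.0 kcal/mol at ωB97X-D/def2-SVP and 38.6 kcal/mol at ωB97M-V/def2-TZVP.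

I compare each with the method that made the geometries. In electronic energy in the gas phase, the change from B3LYP-D3(BJ)/def2-SVP to B3LYP-D3(BJ)/6-31G(d)//B3LYP-D3(BJ)/def2-SVP moves the barrier, counted from the reactant at its lowest located minimum, by 0.9 kcal/mol, which counts as about the same. In electronic energy in the gas phase, the change from B3LYP-D3(BJ)/def2-SVP to M06-2X/6-311+G(d,p)//B3LYP-D3(BJ)/def2-SVP raises the barrier, counted from the reactant at its lowest located minimum, by 6.8 kcal/mol. In electronic energy in the gas phase, the change from B3LYP-D3(BJ)/def2-SVP to ωB97X-D/def2-SVP//B3LYP-D3(BJ)/def2-SVP raises the barrier, counted from the reactant at its lowest located minimum, by 7.3 kcal/mol.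

I finish with where the step leads. The path ends with a -4.4 kcal/mol reaction energy in electronic energy between the minima at the two ends of the path at ωB97M-V/def2-TZVP//B3LYP-D3(BJ)/def2-SVP in the gas phase. The geometry's own method gives a -7.5 kcal/mol reaction energy in electronic energy between the minima at the two ends of the path at B3LYP-D3(BJ)/def2-SVP in the gas phase. Full separation gives a -1.0 kcal/mol reaction energy in electronic energy between the separate, relaxed molecules of the two sides at ωB97M-V/def2-TZVP//B3LYP-D3(BJ)/def2-SVP in the gas phase. The blind forecast of -12.0 kcal/mol for the reaction energy in electronic energy between the separate, relaxed molecules of the two sides at ωB97M-V/def2-TZVP//B3LYP-D3(BJ)/def2-SVP in the gas phase lies 11.0 kcal/mol under the calculated value.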